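`C[C:5]1=[C:7](C(F)(F)F)[C@H:4]2[C:10](C(F)(F)F)=[CH:2][C@@H:1]1[C:11](=O)[O:9]2>>O=[C:11]=[O:9].C[c:5]1[cH:1][cH:2][c:10](C(F)(F)F)[cH:4][c:7]1C(F)(F)F`

`CO[C:10]1=[CH:2][C@@H:1]2[C:11](=O)[O:9][C@H:4]1[C:7](C(F)(F)F)=[C:5]2C>>CO[c:10]1[cH:2][cH:1][c:5](C)[c:7](C(F)(F)F)[cH:4]1.O=[C:11]=[O:9]`

Each of the two reactions drawn here, read from left to right, is a retro-Diels-Alder loss of carbon dioxide from the bicyclic adduct of a 2-pyrone and an alkyne.

The single change between the two structures is the group on C10: the trifluoromethyl member carries a trifluoromethyl group on that atom, the methoxy member a methoxy group. All else in the drawings is common to both. Each reactant is a bicyclic molecule whose bridgeheads are C1 and C4, each bearing one hydrogen. Three bridges join them: the alkene C2-C10, the alkene C5-C7, and the ester bridge of C11 and O9, in which C11 carries the carbonyl oxygen and O9 is the ring oxygen attached to C4. In both members C5 carries a methyl group and C7 a trifluoromethyl group. Two bonds break in each reaction, C1-C11 and C4-O9, and no new bond forms between atoms. C10 is the end of neither breaking bond: it is the neighbour of C4, one end of C4-O9, and the group it carries sits next to a reacting atom. The bridge of C11 and O9 leaves as carbon dioxide. The six carbons C1, C2, C10, C4, C7 and C5 remain as a benzene ring, with the methyl group on C5, the trifluoromethyl group on C7 and the varied group on C10, while C1, C2 and C4 each keep their hydrogen.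

The two barriers have the same kind of zero: the reactant at its lowest located minimum; every barrier below is computed at B3LYP-D3(BJ)/def2-SVP in the gas phase; gaps of 1.0 kcal/mol or less are left uncalled; the geometries come from B3LYP-D3(BJ)/def2-SVP for both kinds of energy, the harmonic frequencies from the same level; the zero-point-corrected energy is the electronic energy plus the zero-point energy of the harmonic vibrations.

The barriers in electronic energy are 15.9 kcal/mol for the trifluoromethyl member and 20.5 kcal/mol for the methoxy member: the trifluoromethyl member has the lower barrier, by 4.6 kcal/mol.

In the zero-point-corrected energy, the trifluoromethyl member has a barrier of 13.8 kcal/mol and the methoxy member one of 18.3 kcal/mol; the gap is 4.5 kcal/mol, and the lower barrier is the trifluoromethyl member's.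

Going from electronic energy to the zero-point-corrected energy, the barrier of the trifluoromethyl member moves by -2.1 kcal/mol, that of the methoxy member by -2.2 kcal/mol; the methoxy member's barrier less the trifluoromethyl member's makes a gap of +4.6 kcal/mol before the change and of +4.5 kcal/mol after, a move of 0.1 kcal/mol.

Taking the counted pairs of the class together, 329 pairs of 247 reactions, a gap moves by 0.1 kcal/mol in the median where a barrier moves by 1.7 kcal/mol (sizes alone), and by 0.2 kcal/mol or less in eight pairs of ten; taken over the 129 pairs whose gap is called in electronic energy: the same order in the zero-point-corrected energy in 123, the other order in none, too close to call in 6; the class's count takes in this pair too.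

If a further pair of this class is in question, take the gap in electronic energy as the estimate of the gap in the zero-point-corrected energy, usually to within 0.2 kcal/mol; a barrier by itself moves by 1.7 kcal/mol in the median, at least twice as far as a gap (0.1 kcal/mol); what is counted is what the change of the kind of energy does to a pair's gap, not the error of the harmonic treatment.

The gap of this pair moves by 0.1 kcal/mol, which lies within the 0.2 kcal/mol that covers eight cases of ten; the trifluoromethyl member has the lower barrier in electronic energy and in the zero-point-corrected energy alike: the order holds.

How often such an estimate holds was counted on some computed cases of the class; for further cases it may hold less often.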